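When a triple bond with two different ends meets a partner with two reactive ends, which alkyne carbon bonds to the methylene carbon? Begin with the reaction as drawn for the first path: `C[N+:2](=[CH2:1])[N-:9]C(=O)C(F)(F)F.C[C:7]#[C:4]CO>>C[N:2]1[CH2:1][C:7](C)=[C:4](CO)[N:9]1C(=O)C(F)(F)F`. One molecule is `C[N+:2](=[CH2:1])[N-:9]C(=O)C(F)(F)F`. What do you see in it? A methylene carbon C1 doubly bonded to a positive N2, which carries a methyl group, and next to N2 a negative N9, which carries the trifluoroacetyl group. The other molecule is `C[C:7]#[C:4]CO`, where C7 carries a methyl group and C4 carries the hydroxymethyl group.

Now the fork. On path 1, C1-C7 forms and N9-C4 forms, and you arrive at `C[C:7]1=[C:4](CO)[N:9](C(=O)C(F)(F)F)[N:2](C)[CH2:1]1`. On path 2, C1-C4 forms and N9-C7 forms, and you arrive at `C[C:7]1=[C:4](CO)[CH2:1][N:2](C)[N:9]1C(=O)C(F)(F)F`. Each product is drawn with a five-membered ring. What differs between them? Only the placing of the two substituents: on path 1 the hydroxymethyl carbon is bonded to N9, and on path 2 the methyl-bearing carbon is. On both paths C1-N2 drops to a single bond, and the alkyne bond drops to a double bond.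

That leaves three open questions for you. How far have the new bonds come at each transition state? What barrier does each path have? And what separates the two transition states?

Take path 1. Its saddle point shows 1.99 Å for C1-C7 and 2.58 Å for N9-C4 at the transition state of path 1. Before you read progress from this structure, note the convention: bond orders are Wiberg bond orders in the IAO basis, at B3LYP-D3(BJ)/def2-SVP. How far have these two bonds come? C1-C7 has made 44% of its change in bond order at the transition state of path 1, and N9-C4 has made 16% of its change in bond order.

Turn to path 2. Its saddle point shows 2.04 Å for C1-C4 and 2.58 Å for N9-C7 at the transition state of path 2. Here, C1-C4 has made 40% of its change in bond order, and N9-C7 has made 16% of its change in bond order.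

Next come the energies, and one convention covers them: unless the sentence names something else, read every energy as electronic energy at ωB97M-V/def2-TZVP on geometries from B3LYP-D3(BJ)/def2-SVP in the gas phase and every barrier as measured from the separated molecules. What do the two barriers come to? Going from path 1 to path 2 raises the barrier in electronic energy above the separated molecules at ωB97M-V/def2-TZVP//B3LYP-D3(BJ)/def2-SVP in the gas phase by 2.4 kcal/mol, from 7.5 kcal/mol to 9.9 kcal/mol. The verdict of the calculation is short: path 1 is favoured over path 2, of the paths computed.

What about the transition states themselves? Where do they stand along their paths? The transition state is early in both paths. Which new bond has come further on each path? At the transition state of path 1, C1-C7 is further along than N9-C4, and C1-C4 is further along than N9-C7 at the transition state of path 2.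

What about the two products? The reaction energy in electronic energy between the separate, relaxed molecules of the two sides at ωB97M-V/def2-TZVP//B3LYP-D3(BJ)/def2-SVP in the gas phase on path 2, -59.9 kcal/mol, is higher than that on path 1, -62.4 kcal/mol.

Finally, set one further pair of barriers beside the gap you saw, taken from the geometry calculation itself: the barrier in electronic energy above the separated molecules at B3LYP-D3(BJ)/def2-SVP in the gas phase on path 1, -0.3 kcal/mol, is lower than that on path 2, 3.5 kcal/mol.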